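The question is what happens to the bonds in `c1ccc([C:6]2=[N:4][C@H:3](C3CC3)[CH2:5]2)cc1>>c1ccc([C:6](/[N:4]=[CH:3]\C2CC2)=[CH2:5])cc1`, and how high the barrier and the end of this step lie.

C5-C3 breaks. C5-C6 rises to a double bond, N4-C3 rises to a double bond, and C6-N4 drops to a single bond. No bond forms as drawn: one bond is lost and three bonds change order. As drawn, from left to right, this step is a four-electron ring opening of a 1-azetine.

The reactant `c1ccc([C:6]2=[N:4][C@H:3](C3CC3)[CH2:5]2)cc1` holds a four-membered ring. A phenyl group sits on C6 and a cyclopropyl group on C3, and C5 is the methylene carbon between them. The product `C=C(/N=C\C1CC1)c1ccccc1` has lost that four-membered ring, and both groups stay on their carbons.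

Several questions are open. How far has C5-C3 stretched at the saddle point? How far have the other three bonds moved toward their final orders? Does charge shift between C5 and C3 as they part?

For the stretch, the optimised structures run from a C5-C3 distance of 1.56 Å at the reactant end of the path to a C5-C3 distance of 2.15 Å at the transition state. By bond order is meant the Wiberg bond order in the IAO basis, by charge the IAO charge, at B3LYP-D3(BJ)/def2-SVP. For the bond that breaks, the calculation has C5-C3 with a bond order of 0.53 at the transition state, and C5-C3 stands at 47% of its change in bond order. The three bonds that change order appear as C5-C6 with a bond order of 1.31, N4-C3 with a bond order of 1.33 and C6-N4 with a bond order of 1.49. Where on the path does this structure lie? The saddle point is central, and the path has a single stage.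

Now the charges at the two ends of the breaking bond. At one end they run from -0.30 e on C5 at the reactant end of the path to -0.37 e on C5 at the transition state. At the other end they run from 0.03 e on C3 at the reactant end of the path to 0.08 e on C3 at the transition state.

How high is the barrier, and how much does its height depend on the method? For the energies, unless something else is named, an energy here is an electronic energy at ωB97X-D/def2-TZVP on geometries from B3LYP-D3(BJ)/def2-SVP in the gas phase, and a barrier is counted from the minimum at the reactant end of the path. With the saddle point and the minima on both sides kept as optimised at B3LYP-D3(BJ)/def2-SVP, the barrier in electronic energy above the minimum at the reactant end of the path in the gas phase comes to 36.6 kcal/mol at B3LYP-D3(BJ)/def2-SVP, 35.4 kcal/mol at B3LYP-D3(BJ)/def2-TZVP, 40.1 kcal/mol at PBE0-D3(BJ)/def2-SVP, 40.2 kcal/mol at ωB97M-V/def2-TZVP and 41.5 kcal/mol at ωB97X-D/def2-TZVP.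

Does a surrounding medium move this barrier? Going from the gas phase to a conductor-like polarizable continuum model of acetonitrile at B3LYP-D3(BJ)/def2-SVP, in electronic energy, moves the barrier, counted from the reactant at its lowest located minimum, by 0.3 kcal/mol, which counts as about the same.

Where does the step end? The open-chain product comes out with a reaction energy in electronic energy between the minima at the two ends of the path at ωB97X-D/def2-TZVP//B3LYP-D3(BJ)/def2-SVP in the gas phase that comes to 0.3 kcal/mol.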